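Start with what sits at the reacting atoms, as drawn: `Fc1cccc([C:7]([CH:2]=[C:6]=[O:3])=[O:9])c1.C[C:4]#[CH:5]>>C[c:4]1[c:6](=[O:3])[cH:2][c:7](-c2cccc(F)c2)[o:9][cH:5]1`. As drawn, from left to right, this step is a [4+2] cycloaddition of an alpha-oxoketene with an alkyne to a 4H-pyran-4-one.

Take the left-hand molecule, `[O:3]=[C:6]=[CH:2][C:7](=[O:9])c1cccc(F)c1`. What do you find at its reacting atoms? C6 is the middle carbon of the ketene, with O3 on one side and C2 on the other. C2 carries one hydrogen and links the ketene to C7. C7 is the ketone carbon: it bears O9 and a phenyl ring, and that ring has a fluorine in the meta position. Follow the chain and you pass through four atoms, O9, C7, C2 and C6, with O9 at one end and C6 at the other.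

Now the partner, `[CH:5]#[C:4]C`. This small alkyne has its triple bond between C4 and C5. C4 carries a methyl group and C5 carries a hydrogen, so the two ends of the alkyne differ. Which end meets which atom of the chain? The labels tell you. The oxygen end of the chain goes to the hydrogen-bearing carbon, and O9-C5 forms. The ketene end goes to the methyl-bearing carbon, and C6-C4 forms. What happens to the bonds between them? C5-C4 drops to a double bond. C2-C6 drops to a single bond, C7-C2 rises to a double bond, and O9-C7 drops to a single bond.

What is new in the product, `C[c:4]1[cH:5][o:9][c:7](-c2cccc(F)c2)[cH:2][c:6]1=[O:3]`? It has a six-membered ring with O9 as its one oxygen atom. C6 now bears O3 as the ketone of that ring, C4 keeps its methyl group, and C7 keeps the fluorophenyl ring.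

B3LYP-D3(BJ)/def2-SVP for energies, geometries and harmonic frequencies alike, ideal gases at 298.15 K and 1 atm each; in this class two molecules meet at the saddle point, and barriers count from the separated molecules. From electronic to Gibbs free energy a barrier adds three changes: zero-point energy, thermal enthalpy, and entropy times minus the temperature. In electronic energy 16.3 kcal/mol, in free energy 28.9 kcal/mol: this reaction's correction comes to +12.6 kcal/mol. By itself the entropy term is +11.8 kcal/mol: two molecules that moved freely are one unit at the saddle point, and that motion is now vibration. 239 reactions counted for the class: a median correction of +12.7 kcal/mol, four in five between +11.4 kcal/mol and +13.9 kcal/mol; here it lies inside that range. What to try on a further reaction of the class: add 12.7 kcal/mol, allow a margin of 1.3 kcal/mol; at least four cases in five stayed inside that. 16.3 kcal/mol plus 12.7 kcal/mol makes 29.0 kcal/mol; computed: 28.9 kcal/mol; the gap, 0.1 kcal/mol, lies inside the margin.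

How often such an estimate holds was counted on some computed cases of the class; for further cases it may hold less often.

This step's electronic barrier is better taken from ωB97M-V/def2-TZVP, which on the same geometries gives 24.6 kcal/mol.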